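Notes for later. Start with the ring where the bonds change, and with the step as drawn: `Br[C:7]([CH:2]=[CH2:6])=[CH2:8].C/[N:9]=[CH:4]/c1cccc(C#N)c1>>C[N:9]1[CH2:8][C:7](Br)=[CH:2][CH2:6][C@@H:4]1c1cccc(C#N)c1`. At the saddle point the reacting atoms form a ring of six atoms, running C6, C2, C7, C8, N9, C4 and back to C6, and this saddle point is exo. The diene part is the chain C6, C2, C7, C8, with bromine on C7. The other partner brings the C4-N9 double bond, with a methyl group on N9 and, on C4, the aryl ring that carries the cyano group. Two bonds form: C6-C4 and C8-N9. C6-C2 drops to a single bond, C7-C8 drops to a single bond, C4-N9 drops to a single bond, and C2-C7 rises to a double bond. In the product C7 still carries the bromine.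

As drawn, from left to right, this step is a hetero-Diels-Alder reaction of a diene with a heterodienophile.

The saddle point and the minima on both sides were optimised at B3LYP-D3(BJ)/def2-SVP, and each other level here is a single point on those geometries. Two questions stay open for me. How high is the saddle point at the level where it was found, and what does each other level make of it? Unless something else is named, barriers are counted from the separated molecules and given in electronic energy, in the gas phase, at B3LYP-D3(BJ)/def2-SVP. The climb to the saddle point comes out as a 14.4 kcal/mol barrier at B3LYP-D3(BJ)/def2-SVP in the gas phase, in electronic energy, above the separated molecules. For the whole step the calculation has a -31.7 kcal/mol reaction energy at B3LYP-D3(BJ)/def2-SVP in the gas phase, in electronic energy, between the separate, relaxed molecules of the two sides.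

Now the basis set. What does the climb come to once the basis set changes and the functional stays? That single point gives a 14.7 kcal/mol barrier at B3LYP-D3(BJ)/6-31G(d)//B3LYP-D3(BJ)/def2-SVP in the gas phase, in electronic energy, above the separated molecules. For the whole step it gives a -31.0 kcal/mol reaction energy at B3LYP-D3(BJ)/6-31G(d)//B3LYP-D3(BJ)/def2-SVP in the gas phase, in electronic energy, between the separate, relaxed molecules of the two sides. Going from B3LYP-D3(BJ)/def2-SVP to B3LYP-D3(BJ)/6-31G(d)//B3LYP-D3(BJ)/def2-SVP, in electronic energy in the gas phase, moves the barrier, counted from the separated molecules, by 0.3 kcal/mol: the two values count as about the same.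

Then the functional. What does the climb come to with the basis set of the optimisation kept and the functional changed? Here it comes out as a 12.6 kcal/mol barrier at PBE0-D3(BJ)/def2-SVP//B3LYP-D3(BJ)/def2-SVP in the gas phase, in electronic energy, above the separated molecules. For the whole step this single point has a -41.5 kcal/mol reaction energy at PBE0-D3(BJ)/def2-SVP//B3LYP-D3(BJ)/def2-SVP in the gas phase, in electronic energy, between the separate, relaxed molecules of the two sides. Going from B3LYP-D3(BJ)/def2-SVP to PBE0-D3(BJ)/def2-SVP//B3LYP-D3(BJ)/def2-SVP, in electronic energy in the gas phase, lowers the barrier, counted from the separated molecules, by 1.8 kcal/mol. Outside that comparison, ωB97M-V/def2-TZVP, which benchmarks usually find more accurate, gives this step a barrier of 22.0 kcal/mol and a reaction energy of -33.3 kcal/mol on the same geometries.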